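`C/[N+:4]([CH2-:2])=[CH:5]/C.N#CC[CH:7]=[CH2:9]>>C[N:4]1[CH2:2][C@@H:7](CC#N)[CH2:9][C@H:5]1C`

`C/[N+:4]([CH2-:2])=[CH:5]/C.C[CH:7]=[CH2:9]>>C[N:4]1[CH2:2][C@@H:7](C)[CH2:9][C@H:5]1C`

The pair shown is made of two reactions of a single class: each time, from left to right as drawn, a 1,3-dipolar cycloaddition of an azomethine ylide to an alkene.

One change separates the two drawings: the group on C7 is cyanomethyl in the cyanomethyl member and methyl in the methyl member. Left-hand side, both members: an azomethine ylide, with N4 positive, bonded to the negative methylene end C2 and double-bonded to C5, plus an alkene with C9 as its terminal carbon and C7 as its substituted carbon. Right-hand side, both members: one neutral molecule, a saturated five-membered ring running N4, C2, C7, C9, C5. New on the right: C5-C9 forms and C2-C7 forms, two bonds joining the two molecules. Gone: both double bonds, as C5-N4 drops to a single bond and C9-C7 drops to a single bond; the charges on N4 and C2 are gone too. The changed group sits directly on C7, an atom whose bonds change: on an alkene carbon at the left, on a ring carbon bonded to C2 and C9 at the right. In the cyanomethyl member a methylene carbon is attached to C7 and carries the cyano group, which puts the cyano carbon two bonds from C7.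

Structures are not part of the comparison: reactants and products are those optimised at B3LYP-D3(BJ)/def2-SVP for both levels; neither the kind of energy nor the medium changes: each number is an electronic reaction energy in the gas phase; which member has the lower, that is the more negative, reaction energy is said only for differences above 1.0 kcal/mol; one definition serves both members: right-hand side less left-hand side, taken between the separate, relaxed molecules of the two sides.

At M06-2X/def2-TZVP, -69.8 kcal/mol is computed as the reaction energy of the cyanomethyl member, -67.4 kcal/mol as that of the methyl member; the difference comes to 2.4 kcal/mol, and the lower value belongs to the cyanomethyl member.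

Taken at ωB97M-V/def2-TZVP, the reaction energy is -73.8 kcal/mol in the cyanomethyl member's case and -71.3 kcal/mol in the methyl member's, so that the cyanomethyl member lies 2.5 kcal/mol lower.

Subtracting the cyanomethyl member's reaction energy from the methyl member's gives the energy of a formal exchange: the methyl member's reaction forwards, the cyanomethyl member's backwards.

As the level changes, the cyanomethyl member's reaction energy shifts by -4.0 kcal/mol, the methyl member's by -3.9 kcal/mol; the difference between the two changes by 0.1 kcal/mol, from +2.4 kcal/mol to +2.5 kcal/mol.

For 603 counted pairs from 487 reactions of the class, this change of level shifts a reaction energy by 4.4 kcal/mol and the difference within a pair by 0.3 kcal/mol, median sizes; in eight pairs out of ten the difference changes by at most 0.7 kcal/mol; ranking is possible at M06-2X/def2-TZVP for 473 pairs: at ωB97M-V/def2-TZVP the ranking comes out the same in 445, opposite in none, too close to call in 28; the pairs counted for the class include this pair.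

In the case of one more pair from this class, take the difference as it stands at M06-2X/def2-TZVP and use that value at ωB97M-V/def2-TZVP: eight pairs out of ten stay within 0.7 kcal/mol; of the 473 ranked pairs the ranking survives in 445; a difference changes by 0.3 kcal/mol in the median, a reaction energy on its own shifts by 4.4 kcal/mol: at least twice as much; the accuracy of either level is not what these counts test.

The rule, applied to this pair, misses by 0.1 kcal/mol, within the 0.7 kcal/mol allowed; the cyanomethyl member stays the lower member, at M06-2X/def2-TZVP and at ωB97M-V/def2-TZVP.

How often such an estimate holds was counted on some computed cases of the class; for further cases it may hold less often.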